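`FC(F)(F)[C:7]([CH:3]=[CH2:8])=[CH2:5].N#Cc1cccc([CH:4]=[O:9])c1`

A trifluoromethyl group sits on C7, an inner carbon of the diene chain, next to the methylene end C5, and an aryl ring bearing a cyano group sits on the aldehyde carbon C4 of the partner: `FC(F)(F)[C:7]([CH:3]=[CH2:8])=[CH2:5].N#Cc1cccc([CH:4]=[O:9])c1>>N#Cc1cccc([C@@H:4]2[CH2:5][C:7](C(F)(F)F)=[CH:3][CH2:8][O:9]2)c1`. C3, the other inner carbon, carries only hydrogen and stands next to the methylene end C8. O9 is the aldehyde oxygen.

The step drawn here, read from left to right, is a hetero-Diels-Alder reaction of a diene with a heterodienophile.

As drawn, C5-C4 and C8-O9 form as new bonds. C7-C3 rises to a double bond, and C5-C7, C3-C8 and C4-O9 each drop to a single bond. The reacting atoms form a ring of six atoms at the transition state, which is endo.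

The forecaster reasoned that the trifluoromethyl group on C7 would draw electron density from the diene and lower its highest occupied orbital. It reasoned that the cyano group would make the aldehyde a somewhat better acceptor. The forecaster judged a carbonyl to be a poor partner for an electron-poor diene. It argued that the orbital gap would be large and that the new carbon-oxygen bond would be weaker than a carbon-carbon bond. No strong donor-acceptor match should then lower the barrier, which should stand above that of a carbon-only counterpart. The forecaster reasoned that two sigma bonds would replace two pi bonds, one of them a carbonyl pi bond. The net gain should then be smaller than for a carbon-only counterpart, and the step should still run clearly downhill.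

For what comes next, unless something else is named, an energy here is an electronic energy at ωB97M-V/def2-TZVP on geometries from B3LYP-D3(BJ)/def2-SVP in the gas phase and a barrier is counted from the separated molecules. The calculation finds a 23.3 kcal/mol barrier at ωB97M-V/def2-TZVP//B3LYP-D3(BJ)/def2-SVP in the gas phase, in electronic energy, above the separated molecules. The blind forecast of 31.0 kcal/mol for the barrier in electronic energy above the separated molecules at ωB97M-V/def2-TZVP//B3LYP-D3(BJ)/def2-SVP in the gas phase was 7.7 kcal/mol too high.

That figure starts from one zero, and the path offers another. The reactant end of the path is a minimum of its own, the complex of the two partners. Beside the first figure stands a 28.5 kcal/mol barrier at ωB97M-V/def2-TZVP//B3LYP-D3(BJ)/def2-SVP in the gas phase, in electronic energy, above the complex of the two partners. The level that produced the geometries allows the same comparison of the two zeros. Counted from the complex of the two partners the barrier in electronic energy at B3LYP-D3(BJ)/def2-SVP in the gas phase is 7.2 kcal/mol higher than counted from the separated molecules. One caution: in a basis of this size each partner borrows the other's basis functions once the two are close, which lowers the complex and the transition state by a few kcal/mol against the separated molecules (basis-set superposition).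

The saddle point can also be scored again with other levels, its structure untouched. With the saddle point and the minima on both sides kept as optimised at B3LYP-D3(BJ)/def2-SVP, the barrier in electronic energy above the separated molecules in the gas phase comes to 17.2 kcal/mol at B3LYP-D3(BJ)/def2-SVP, 27.6 kcal/mol at B3LYP/6-31G(d), 21.8 kcal/mol at M06-2X/6-311+G(d,p), 15.1 kcal/mol at PBE0-D3(BJ)/def2-SVP and 23.3 kcal/mol at ωB97M-V/def2-TZVP. Taking the geometry's own level as the reference, from B3LYP-D3(BJ)/def2-SVP to B3LYP/6-31G(d)//B3LYP-D3(BJ)/def2-SVP the barrier, counted from the separated molecules, rises by 10.4 kcal/mol; both barriers are in electronic energy in the gas phase. In the second comparison, from B3LYP-D3(BJ)/def2-SVP to M06-2X/6-311+G(d,p)//B3LYP-D3(BJ)/def2-SVP the barrier, counted from the separated molecules, rises by 4.6 kcal/mol; both barriers are in electronic energy in the gas phase. In the third, from B3LYP-D3(BJ)/def2-SVP to PBE0-D3(BJ)/def2-SVP//B3LYP-D3(BJ)/def2-SVP the barrier, counted from the separated molecules, falls by 2.1 kcal/mol; both barriers are in electronic energy in the gas phase.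

The path leads on to the product ring. The step closes with a reaction energy of -22.5 kcal/mol at ωB97M-V/def2-TZVP//B3LYP-D3(BJ)/def2-SVP in the gas phase, in electronic energy, between the minima at the two ends of the path. The geometry's own level returns a reaction energy of -20.0 kcal/mol at B3LYP-D3(BJ)/def2-SVP in the gas phase, in electronic energy, between the minima at the two ends of the path. The separated species give a reaction energy of -27.8 kcal/mol at ωB97M-V/def2-TZVP//B3LYP-D3(BJ)/def2-SVP in the gas phase, in electronic energy, between the separate, relaxed molecules of the two sides. The blind forecast of -20.0 kcal/mol for the reaction energy in electronic energy between the separate, relaxed molecules of the two sides at ωB97M-V/def2-TZVP//B3LYP-D3(BJ)/def2-SVP in the gas phase was 7.8 kcal/mol too high.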